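`Fc1cccc([C@@H:6]2[CH:1]=[CH:3][CH2:5][CH:10]=[CH:2]2)c1`

Which groups sit at the carbons that matter, and what can be trusted from the drawing alone? C6 carries H6 and an aryl ring. That ring bears a fluorine meta to its bond to C6. C5, across the six-membered ring, carries H5 and one further hydrogen. Between these two carbons lie the double bonds C1-C3 and C10-C2.

The step as drawn is `Fc1cccc([C@@H:6]2[CH:1]=[CH:3][CH2:5][CH:10]=[CH:2]2)c1>>Fc1cccc(-[c:6]2[cH:1][cH:3][cH:5][cH:10][cH:2]2)c1.[H][H]`.

As drawn, from left to right, this step is a loss of dihydrogen from a cyclohexa-1,4-diene to an arene.

What must change at the very least? The bonds H6-C6 and C5-H5 break, and H6-H5 forms. The ring ends as an arene, joined at C6 to the aryl ring.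

How far could a reader get from the structures alone? The forecaster judged the fluorine too remote to affect the transition state. The forecaster reasoned that the aryl group would gain conjugation with the new ring. That conjugation should give extra driving force and should weaken C6-H6 slightly. The forecaster argued that the two lost carbon-hydrogen bonds would be offset by the new hydrogen-hydrogen bond and the arene ring. With the aryl conjugation added, the step should run downhill. The forecaster reasoned that both carbon-hydrogen bonds had to stretch substantially before the new bond paid back. The aryl group should lower that climb slightly against the parent diene.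

How high is the saddle point, then? Unless something else is named, an energy here is an electronic energy at ωB97M-V/def2-TZVP on geometries from B3LYP-D3(BJ)/def2-SVP in the gas phase, and a barrier is counted from the reactant at its lowest located minimum. On that footing the calculation gives a 48.8 kcal/mol barrier in electronic energy above the reactant at its lowest located minimum at ωB97M-V/def2-TZVP//B3LYP-D3(BJ)/def2-SVP in the gas phase. The blind forecast of 44.0 kcal/mol for the barrier in electronic energy above the reactant at its lowest located minimum at ωB97M-V/def2-TZVP//B3LYP-D3(BJ)/def2-SVP in the gas phase was 4.8 kcal/mol too low.

Is a bare electronic energy the right number to quote, though? The first correction brings a 43.8 kcal/mol barrier in electronic energy with zero-point energy above the reactant at its lowest located minimum at ωB97M-V/def2-TZVP//B3LYP-D3(BJ)/def2-SVP in the gas phase. Next comes a 43.3 kcal/mol barrier in enthalpy above the reactant at its lowest located minimum at ωB97M-V/def2-TZVP//B3LYP-D3(BJ)/def2-SVP in the gas phase.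

And what of the free energy? The computed value is a 45.0 kcal/mol barrier in free energy (harmonic, 1 atm) above the reactant at its lowest located minimum at ωB97M-V/def2-TZVP//B3LYP-D3(BJ)/def2-SVP in the gas phase. Does the handling of the low modes matter? Treated the other way, they leave a 44.4 kcal/mol barrier in free energy (low modes after Grimme, 1 atm) above the reactant at its lowest located minimum at ωB97M-V/def2-TZVP//B3LYP-D3(BJ)/def2-SVP in the gas phase.

One choice is still open. The standard state of a free energy names the concentration or pressure to which each dissolved species is referred. Taken this way, the figure is a 45.0 kcal/mol barrier in free energy (harmonic, 1 M) above the reactant at its lowest located minimum at ωB97M-V/def2-TZVP//B3LYP-D3(BJ)/def2-SVP in the gas phase. Its counterpart is a 44.4 kcal/mol barrier in free energy (low modes after Grimme, 1 M) above the reactant at its lowest located minimum at ωB97M-V/def2-TZVP//B3LYP-D3(BJ)/def2-SVP in the gas phase.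

Where does the step lead, and does the answer hang on what is compared? Here the computed answer is a -2.8 kcal/mol reaction energy in electronic energy between the minima at the two ends of the path at ωB97M-V/def2-TZVP//B3LYP-D3(BJ)/def2-SVP in the gas phase. Beside it stands a -6.3 kcal/mol reaction energy in electronic energy between the minima at the two ends of the path at B3LYP-D3(BJ)/def2-SVP in the gas phase. A third figure is a -1.6 kcal/mol reaction energy in electronic energy between the separate, relaxed molecules of the two sides at ωB97M-V/def2-TZVP//B3LYP-D3(BJ)/def2-SVP in the gas phase. The blind forecast of -4.0 kcal/mol for the reaction energy in electronic energy between the separate, relaxed molecules of the two sides at ωB97M-V/def2-TZVP//B3LYP-D3(BJ)/def2-SVP in the gas phase was 2.4 kcal/mol too low.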